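What happens to the bonds when this diazo compound meets this imine, and what does the step cost?

Start with the groups on the reacting atoms, as drawn in this reaction: `C[CH:3]=[N+:9]=[N-:2].C/[CH:6]=[N:7]/c1ccc(Cl)cc1>>C[C@@H:3]1[N:9]=[N:2][N:7](c2ccc(Cl)cc2)[C@@H:6]1C`.

The step drawn here, read from left to right, is a 1,3-dipolar cycloaddition of a diazo compound to an imine.

Take the diazo compound first. Its chain of three atoms runs C3, N9, N2. C3 carries one methyl group and one hydrogen and is doubly bonded to N9. N9 carries a formal positive charge and is doubly bonded to N2, the end of the chain, which carries a formal negative charge and no further group.

Now the imine. C6 carries one methyl group and one hydrogen and is doubly bonded to N7. N7 carries a benzene ring with a chlorine para to the nitrogen. The methyl group on C6 and the ring on N7 are drawn trans across that double bond.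

Next, pair the ends. Each end of the three-atom chain is joined to one end of the imine double bond: C3 to C6 and N2 to N7. So two bonds form. C3-C6 forms as a new carbon-carbon bond, and N2-N7 forms as a new nitrogen-nitrogen bond. C3-N9 drops to a single bond, and C6-N7 drops to a single bond. The link between N9 and N2 is drawn double on both sides of the arrow.

What is new in the product is a five-membered ring of two carbons and three nitrogens, with no formal charges. C3 and C6 are now drawn as stereocentres, each still with its methyl group and hydrogen, and N7 bears the chlorinated ring and two ring bonds.

In this class two molecules meet at the saddle point; level, geometries and harmonic frequencies: B3LYP-D3(BJ)/def2-SVP; ideal gases, 298.15 K, 1 atm each; barriers count from the separated molecules.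

A Gibbs free energy of activation adds to the electronic barrier the changes in zero-point energy, thermal enthalpy and, times minus the temperature, entropy.

12.0 kcal/mol in electronic energy, 26.9 kcal/mol in free energy: a correction of +14.9 kcal/mol.

By itself the entropy term is +14.0 kcal/mol: two molecules that moved freely are one unit at the saddle point, and that motion is now vibration.

Over 54 counted reactions of the class: a median of +14.7 kcal/mol, +13.8 kcal/mol to +15.8 kcal/mol for four in five; here it lies inside that range.

A margin of 1.1 kcal/mol around the electronic barrier plus 14.7 kcal/mol took in at least four in five of these reactions: keep it for a further reaction.

For this reaction the sum is 26.7 kcal/mol, the computed barrier 26.9 kcal/mol: a gap of 0.2 kcal/mol, inside the margin.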